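Bonds to make, bonds to break: both lists come from the atom labels in `CC(=O)[C:7]#[N+:3][N-:5]C.CN(C)C(=O)[C:6]#[N:9]>>CC(=O)[c:7]1[n:3][n:5](C)[c:6](C(=O)N(C)C)[n:9]1`. The step drawn here, read from left to right, is a 1,3-dipolar cycloaddition of a nitrile imine to a cyano group. C7-N9 and N5-C6 are the new bonds on the product side, and no link between two atoms is lost outright. On the left stand two separate molecules. The nitrile imine `C[N-:5][N+:3]#[C:7]C(C)=O` brings the three-atom chain C7, N3, N5, and the cyano compound `CN(C)C(=O)[C:6]#[N:9]` brings the two-atom unit C6, N9. C7-N9 forms between the carbon end of the chain and the nitrogen of the cyano group. N5-C6 forms between the nitrogen end of the chain and the cyano carbon. C7-N3, drawn triple on the left, drops to a double bond, and N9-C6, also drawn triple on the left, drops to a double bond too. The left side has a formal plus charge on N3 and a formal minus charge on N5, and the product side has no formal charges. C7 carries an acetyl group, N5 a methyl group and C6 a dimethylamide group, while N3 and N9 carry no substituent. The product `CC(=O)c1nc(C(=O)N(C)C)n(C)n1` is one neutral molecule built on a five-membered ring of two carbons and three nitrogens, a triazole. The class is one in which two molecules become one; both reaction energies are taken between the separate, relaxed molecules of the two sides, the reactant side's energy being taken off the product side's; the geometries, the harmonic frequencies and the energies all come from one level, B3LYP-D3(BJ)/def2-SVP in the gas phase; 298.15 K, every species an ideal gas at 1 atm. In electronic energy the reaction energy is -87.7 kcal/mol, in free energy -67.4 kcal/mol: this step's correction comes to +20.3 kcal/mol. +16.3 kcal/mol is the entropy term by itself: two freely moving molecules have become one, which trades translation and rotation for vibration; beside the entropy term stands +4.0 kcal/mol of zero-point energy and thermal enthalpy. Class aside, over 22,021 computed steps in which two molecules become one, none larger than 28 non-hydrogen atoms, around a median of +18.1 kcal/mol, four in five of the corrections lie from +16.1 kcal/mol to +19.7 kcal/mol; for a similar step of a class not counted here: add 18.1 kcal/mol to its electronic reaction energy; margin 2.0 kcal/mol. The margin is too narrow for some kinds of joining, though, whose correction is only about 15 kcal/mol. Set apart as this class, 63 counted steps show a median correction of +19.5 kcal/mol, with +18.5 kcal/mol to +20.3 kcal/mol for four in five; this step's own correction lies at the upper end of that range. The class's rule gives a further step's reaction energy in free energy as its electronic reaction energy plus 19.5 kcal/mol, give or take 1.0 kcal/mol, that range's farthest reach from its median; the two margins come from how far the corrections scatter; the error of the level itself is in neither. For this step the count of molecules alone leads to -69.6 kcal/mol, the calculation to -67.4 kcal/mol: a gap of 2.2 kcal/mol, outside the count's margin of 2.0 kcal/mol. The class's rule yields -87.7 kcal/mol plus 19.5 kcal/mol, that is -68.2 kcal/mol, and leaves 0.8 kcal/mol to the computed -67.4 kcal/mol: inside the class's margin of 1.0 kcal/mol; here the class's rule comes nearer.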